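`C[C@@:1]12C[C@@H](C(F)(F)C(F)(F)F)[C@@H:3]([N:6]=[N:8]1)[N:7]=[N:4]2`

The bonds that have to go are C1-N4 and N7-C3, in the step drawn as `C[C@@:1]12C[C@@H](C(F)(F)C(F)(F)F)[C@@H:3]([N:6]=[N:8]1)[N:7]=[N:4]2>>C[C:1]1=[N:8][N:6]=[CH:3][C@H](C(F)(F)C(F)(F)F)C1.[N:7]#[N:4]`. As drawn, from left to right, this step is a retro-Diels-Alder loss of dinitrogen from the bicyclic adduct of an azine and an alkene. Of new connections between atoms that stood apart, the drawing has none: what is made here comes from bonds already present, which change their order.

In the reactant, C1 and C3 are the bridgeheads of the bicycle. C1 carries the methyl group and C3 a hydrogen. Three bridges span them: N4 and N7, N8 and N6, and a two-carbon bridge whose carbon next to C3 carries the pentafluoroethyl group. N4 is bound to C1 and N7 to C3, while N8 is bound to C1 and N6 to C3. Each nitrogen bridge is drawn with a nitrogen-nitrogen double bond.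

Losing C1-N4 and N7-C3 takes the bridge of N4 and N7 away as dinitrogen, and N4-N7 ends as its triple bond. C1 and C3 then each keep one nitrogen neighbour, N8 and N6. In the remaining bridge, C1-N8 rises to a double bond, C3-N6 rises to a double bond, and N6-N8 drops to a single bond. What remains is a six-membered ring carrying the methyl group and the pentafluoroethyl group.

The drawing says nothing on the height of the path or on the timing of the bond changes, and those are the matters to follow. In what comes, energies are given in electronic energy at B3LYP-D3(BJ)/def2-SVP in the gas phase, unless something else is named, and a barrier is counted from the minimum at the reactant end of the path. Throughout, the charges are IAO charges and the bond orders are of Wiberg's kind, in the IAO basis.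

Look at C1-N4 and N7-C3: at 4% of the stretch of the path in which the bonds change the electronic energy at B3LYP-D3(BJ)/def2-SVP in the gas phase is 2.5 kcal/mol above the minimum at the reactant end of the path, with C1-N4 at 1.57 Å (bond order 0.87), N7-C3 at 1.56 Å (0.89).

Where does the transition state lie? The transition state comes at 30% of the stretch of the path in which the bonds change.

What do C1-N4 and N7-C3 look like at that point? At 30% of the stretch of the path in which the bonds change the electronic energy at B3LYP-D3(BJ)/def2-SVP in the gas phase is 9.6 kcal/mol above the minimum at the reactant end of the path, with C1-N4 at 1.82 Å (bond order 0.54), N7-C3 at 1.81 Å (0.57).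

How high is the climb? It comes out as a 9.6 kcal/mol barrier in electronic energy above the minimum at the reactant end of the path at B3LYP-D3(BJ)/def2-SVP in the gas phase. Beside it stands a 12.3 kcal/mol barrier in electronic energy above the minimum at the reactant end of the path at ωB97M-V/def2-TZVP//B3LYP-D3(BJ)/def2-SVP in the gas phase.

How far have the bond changes come at the saddle point? Judged by how far the bond changes have come at the transition state, 42% on average (under 40% early, over 60% late), the transition state is central; the per cent of the stretch says where it lies on the way, which is another measure.

Do C1-N4 and N7-C3 change together or one after the other? Along the path C1-N4 and N7-C3 change together.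

At what point of the stretch does each of the two stand at the middle of its change? C1-N4 reaches half of its change at 34% of the stretch of the path in which the bonds change, and N7-C3 reaches half of its change at 35% of that stretch.

Return now to C1-N4 and N7-C3 on the far side of the saddle point: at 74% of the stretch of the path in which the bonds change the electronic energy at B3LYP-D3(BJ)/def2-SVP in the gas phase is 9.9 kcal/mol below the minimum at the reactant end of the path, with C1-N4 at 2.26 Å (bond order 0.10), N7-C3 at 2.25 Å (0.12).

The point at 74% of that stretch is not the path's end: its energy stands 26.9 kcal/mol above the minimum at the product end of the path. The calculation gives a -36.8 kcal/mol reaction energy in electronic energy between the minima at the two ends of the path at B3LYP-D3(BJ)/def2-SVP in the gas phase.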